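`COC[C:2]1([N+:5](=[O:8])[O-:9])CCCCC[CH2:3]1>>COC[C:2]1=[CH:3]CCCCC1.[N:5](=[O:8])[OH:9]`

`c1coc([C:2]2([N+:5](=[O:8])[O-:9])CCCCC[CH2:3]2)c1>>[O:8]=[N:5][OH:9].c1coc([C:2]2=[CH:3]CCCCC2)c1`

Each of the two reactions drawn here, read from left to right, is a five-centre loss of nitrous acid from a nitroalkane.

One group is swapped between the two structures: the methoxymethyl member carries a methoxymethyl group where the 2-furyl member carries a 2-furyl group, and the rest of the two drawings is identical. Each substrate is built on a seven-membered carbon ring. One ring carbon, C2, holds both the nitro group and the changed group, with no hydrogen of its own. In the methoxymethyl member, the changed group is attached to C2 through its methylene carbon, followed by the ether oxygen and then a methyl at the end. In the 2-furyl member, it is a furan ring, attached to C2 through the ring carbon next to the furan oxygen. The neighbouring ring carbon, C3, is a methylene that supplies the hydrogen H3. The nitro group consists of N5 and its two oxygens, O8 and O9.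

The bond changes are the same in both reactions. H3-O9 forms, H3-C3 breaks and C2-N5 breaks, and C3-C2 rises to a double bond. The changed group therefore sits directly on a reacting atom: C2, the carbon that parts from nitrogen. The products are nitrous acid, with the former H3 now on O9, and a cycloheptene that keeps the methoxymethyl or 2-furyl group on C2, at one end of its new double bond.

Both kinds of energy rest on the geometries computed at B3LYP-D3(BJ)/def2-SVP, and the harmonic frequencies are computed there too; a gap is called only where it is larger than 1.0 kcal/mol; all barriers here come from one level, B3LYP-D3(BJ)/def2-SVP, in the gas phase; the zero of both barriers is the reactant at its lowest located minimum; a zero-point-corrected energy holds the electronic energy and the zero-point energy of the harmonic vibrations.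

In electronic energy one finds a barrier of 44.4 kcal/mol for the methoxymethyl member and of 32.2 kcal/mol for the 2-furyl member: the 2-furyl member has the lower barrier, by 12.2 kcal/mol.

The barriers in the zero-point-corrected energy are 39.3 kcal/mol for the methoxymethyl member and 27.2 kcal/mol for the 2-furyl member: the two lie 12.1 kcal/mol apart, and the 2-furyl member has the lower barrier.

Going from electronic energy to the zero-point-corrected energy, the barrier of the methoxymethyl member moves by -5.1 kcal/mol, that of the 2-furyl member by -5.0 kcal/mol; the gap between the two, counted as the 2-furyl member's barrier less the methoxymethyl member's, changes from -12.2 kcal/mol to -12.1 kcal/mol, by 0.1 kcal/mol.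

Among 88 counted pairs that 93 reactions of the class form, the median size of a barrier's move is 5.2 kcal/mol, that of a gap's move 0.2 kcal/mol; 0.3 kcal/mol or less is the move of eight gaps in ten; 46 of the pairs have a gap that is called in electronic energy: in the zero-point-corrected energy the order is kept in 45 of these, turned round in none and too close to call in 1; this pair is one of those counted.

If a further pair of this class is in question, the estimate of the gap in the zero-point-corrected energy is the gap in electronic energy, to within 0.3 kcal/mol in eight cases of ten; a barrier by itself moves by 5.2 kcal/mol in the median, at least twice as far as a gap (0.2 kcal/mol); what is counted is what the change of the kind of energy does to a pair's gap, not the error of the harmonic treatment.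

For this pair the gap's move is 0.1 kcal/mol: within the 0.3 kcal/mol that covers eight cases of ten; the 2-furyl member has the lower barrier in electronic energy and in the zero-point-corrected energy alike: the order holds.

How often such an estimate holds was counted on some computed cases of the class; for further cases it may hold less often.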